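`COC(=O)C[N+:3](=[CH2:5])[O-:4].CC[C:2]#[C:7]C(C)=O`

Five atoms make up the ring in which the bonds change: C5, N3 and O4 from one molecule, C2 and C7 from the other. The reaction as drawn is `COC(=O)C[N+:3](=[CH2:5])[O-:4].CC[C:2]#[C:7]C(C)=O>>CC[C:2]1=[C:7](C(C)=O)[CH2:5][N:3](CC(=O)OC)[O:4]1`. The step drawn here, read from left to right, is a 1,3-dipolar cycloaddition of a nitrone to an alkyne.

In the nitrone, N3 bears a positive formal charge and O4 a negative one. N3 is joined to O4, to the methylene carbon C5 by a double bond, and to a further methylene group that carries the methyl ester. In the alkyne, a triple bond joins C2, which bears an ethyl group, to C7, which bears an acetyl group.

Two bonds form between the partners. C5-C7 forms, joining the methylene end of the nitrone to the carbon with the acetyl group. O4-C2 forms, joining the oxygen to the carbon with the ethyl group. C5-N3 drops to a single bond. C7-C2 goes from a triple bond to the double bond of the new ring. The drawn product has no formal charge on N3 or O4.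

From here on, what follows is electronic energy at B3LYP-D3(BJ)/def2-SVP in the gas phase, with each barrier counted from the complex of the two partners, wherever nothing else is named. For the bonds, bond orders are Wiberg bond orders in the IAO basis and charges are IAO charges.

The atoms to watch are C5 with C7, and O4 with C2. How far apart do they stand on the reactant side of the path?

At 2% of the stretch of the path in which the bonds change, the electronic energy at B3LYP-D3(BJ)/def2-SVP in the gas phase is 5.2 kcal/mol above the complex of the two partners, with C5-C7 at 2.72 Å (bond order 0.05), O4-C2 at 2.49 Å (0.07).

Where does the transition state lie on this path?

The transition state is reached at 39% of the stretch of the path in which the bonds change.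

How high is the transition state?

The calculation gives an 11.1 kcal/mol barrier above the complex of the two partners, in electronic energy at B3LYP-D3(BJ)/def2-SVP in the gas phase. Beside that figure stands a 13.4 kcal/mol barrier above the complex of the two partners, in electronic energy at ωB97M-V/def2-TZVP//B3LYP-D3(BJ)/def2-SVP in the gas phase.

How far have the bond changes come at the transition state?

Judged by how far the bond changes have come at the transition state, 29% on average (under 40% early, over 60% late), the transition state is early; the per cent of the stretch says where it lies on the way, which is another measure. The path runs in one stage.

Which lengths and bond orders do C5-C7 and O4-C2 show on the product side of the transition state?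

At 75% of the stretch of the path in which the bonds change, the electronic energy at B3LYP-D3(BJ)/def2-SVP in the gas phase is 16.0 kcal/mol below the complex of the two partners, with C5-C7 at 1.67 Å (bond order 0.87), O4-C2 at 1.66 Å (0.81). From the point at 75% of that stretch the energy has 31.1 kcal/mol yet to fall to the minimum at the product end of the path. The step has a reaction energy that comes to -47.1 kcal/mol between the minima at the two ends of the path, in electronic energy at B3LYP-D3(BJ)/def2-SVP in the gas phase.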